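The forecaster in this case could see the structures, the bonds that change, the level and the medium, and it could see no number from the calculation. The step is drawn as `CCOC(=O)[C:3](=[CH2:9])[CH2:1][Se@:5](C)=[O:2]>>CCOC(=O)[C:3]([CH2:9][O:2][Se:5]C)=[CH2:1]`. As drawn, from left to right, this step is a [2,3]-sigmatropic rearrangement of an allylic sulfoxide or selenoxide (the Mislow-Evans type).

On the left, Se5 carries a methyl group and the oxygen O2, and it is bonded to the methylene carbon C1. C1 is joined to C3, which bears the ester group and is double-bonded to the terminal methylene carbon C9. On the right, O2 links Se5 to C9, C1 is the terminal methylene carbon, and C3 still bears the ester group. C9-O2 forms and C1-Se5 breaks in the same step. C9-C3 drops to a single bond, C3-C1 rises to a double bond, and Se5-O2 drops to a single bond. At the transition state, the reacting atoms form a ring of five atoms.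

The forecaster reasoned that the selenium-carbon bond was long and weak and that the selenoxide oxygen was strongly basic and nucleophilic. It concluded that the reorganisation would need limited stretching before bond formation took over, and that this would set the height of the barrier. The forecaster pictured the breaking bond stretched beyond its normal length. It pictured the forming carbon-oxygen distance as short of a full bond but inside the bonding region. The forecaster reasoned that bond breaking and bond forming would progress to the same degree. It concluded that the transition state would be central.

The calculation takes up these questions in turn. The path runs in one stage. The height of the step comes next. Energies are given in electronic energy at PBE0-D3(BJ)/def2-TZVP//B3LYP-D3(BJ)/def2-SVP in the gas phase and a barrier is counted from the minimum at the reactant end of the path, unless something else is named. With the saddle point and the minima on both sides kept as optimised at B3LYP-D3(BJ)/def2-SVP, the barrier in electronic energy above the minimum at the reactant end of the path in the gas phase comes to 7.5 kcal/mol at B3LYP-D3(BJ)/def2-SVP, 11.0 kcal/mol at M06-2X/6-31G(d), 12.4 kcal/mol at ωB97X-D/def2-SVP, 15.6 kcal/mol at ωB97X-D/def2-TZVP and 11.9 kcal/mol at PBE0-D3(BJ)/def2-TZVP. The blind forecast of 14.0 kcal/mol for the barrier in electronic energy above the minimum at the reactant end of the path at PBE0-D3(BJ)/def2-TZVP//B3LYP-D3(BJ)/def2-SVP in the gas phase turned out 2.1 kcal/mol too high. The step as a whole comes to a -8.7 kcal/mol reaction energy at PBE0-D3(BJ)/def2-TZVP//B3LYP-D3(BJ)/def2-SVP in the gas phase, in electronic energy, between the minima at the two ends of the path.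

The geometry of the summit is the next question. The new carbon-oxygen bond has its end point in C9-O2 at 1.43 Å at the product end of the path. The summit of the path comes with C9-O2 at 2.02 Å at the transition state. The forecast of 2.10 Å for C9-O2 turned out 0.08 Å too long, which counts as a hit. For the bond that breaks, the path starts with C1-Se5 at 2.02 Å at the reactant end of the path. Its summit comes with C1-Se5 at 2.36 Å at the transition state. As regards this second distance, the forecast of 2.45 Å for C1-Se5 turned out 0.09 Å too long, which counts as a hit.

Distances alone leave open how far the electrons have shifted. By bond order is meant the Wiberg bond order in the IAO basis, by charge the IAO charge, at B3LYP-D3(BJ)/def2-SVP. The optimised saddle point has C9-O2 with a bond order of 0.38 at the transition state and C1-Se5 with a bond order of 0.52. Its three-carbon unit carries C3-C1 with a bond order of 1.31 and C9-C3 with a bond order of 1.44, beside Se5-O2 with a bond order of 1.14. Selenium starts with a charge of 1.10 e on Se5 at the reactant end of the path and arrives at a charge of 0.81 e on Se5 at the transition state. Oxygen starts with a charge of -0.87 e on O2 at the reactant end of the path and arrives at a charge of -0.71 e on O2 at the transition state.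

Progress along the path can be stated bond by bond. C9-O2 stands at 38% of its change in bond order, and C1-Se5 stands at 36% of its change in bond order. On average the two forming and breaking bonds stand at 37% of their change in bond order. The two bonds come with a synchronicity of 0.97 at the transition state. On the position of the saddle point along the path, the blind forecast that the transition state would be central does not hold: the saddle point is early.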